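The tert-butoxy member: `CC(C)(C)O[C:8]1=[CH:2][CH:1]=[CH:6][CH2:4][S:5]1>>CC(C)(C)O[C:8](/[CH:2]=[CH:1]\[CH:6]=[CH2:4])=[S:5]`. The methoxycarbonyl member: `COC(=O)[C:8]1=[CH:2][CH:1]=[CH:6][CH2:4][S:5]1>>COC(=O)[C:8](/[CH:2]=[CH:1]\[CH:6]=[CH2:4])=[S:5]`. One class holds both reactions shown: taken from left to right as drawn, either one is a six-electron ring opening of a 2H-thiopyran, in which the bond from sulfur to the saturated ring carbon breaks, to an open-chain thiocarbonyl compound with a cis middle double bond.

The single change between the two structures is the group on C8: the tert-butoxy member carries a tert-butoxy group there, bound through its oxygen, and the methoxycarbonyl member carries a methoxycarbonyl group, bound through its carbonyl carbon. The left-hand side of each reaction is a six-membered ring made up of S5, C4, C6, C1, C2 and C8, with C4 as its saturated carbon. The right-hand side is an open chain with a methylene end at C4, then C6, C1, C2 and C8, and S5 is now a terminal thiocarbonyl sulfur on C8. The bond changes are the same in both members. S5-C4 breaks, and the ring is lost. S5-C8 rises to a double bond, C4-C6 rises to a double bond, and C1-C2 rises to a double bond. C6-C1 drops to a single bond, and C2-C8 drops to a single bond. On each side the varied group sits directly on C8, an atom whose bonds change. C8 is next to S5, one end of the bond that breaks.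

The same structures, those optimised in the gas phase, are used in both media; either member's reaction energy is a difference between the reactant and the product, each at its lowest located minimum: right-hand side less left-hand side; only the medium changes; the reaction energies stay electronic and at B3LYP-D3(BJ)/def2-SVP; reaction energies are ranked with their signs, the more negative being the lower, and not ranked at 1.0 kcal/mol or less apart. Taken in the gas phase, the reaction energy is 2.1 kcal/mol in the tert-butoxy member's case and 19.2 kcal/mol in the methoxycarbonyl member's; the tert-butoxy member's reaction energy is the lower of the two, by 17.1 kcal/mol. The reaction energies in a conductor-like polarizable continuum model of toluene are 2.0 kcal/mol (the tert-butoxy member) and 19.3 kcal/mol (the methoxycarbonyl member), so that the tert-butoxy member lies 17.3 kcal/mol lower. On paper, the methoxycarbonyl member's reaction forwards and the tert-butoxy member's backwards add up to an exchange, whose energy is the methoxycarbonyl member's reaction energy less the tert-butoxy member's. From the gas phase to the conductor-like model of toluene, -0.1 kcal/mol is the shift of the tert-butoxy member's reaction energy and +0.1 kcal/mol that of the methoxycarbonyl member's; the difference was +17.1 kcal/mol and becomes +17.3 kcal/mol: a change of 0.2 kcal/mol. From 205 reactions of this class 222 pairs were formed and counted: signs aside, the median is 0.7 kcal/mol for a reaction energy's shift and 0.3 kcal/mol for a difference's change, and 0.6 kcal/mol bounds the change in eight pairs out of ten; of 181 pairs with a lower member in the gas phase, that member is still the lower in the conductor-like model of toluene in 177, the other one in none, and the call is too close in 4; that count includes this pair. Looking ahead to the next pair of this class, the difference in the conductor-like model of toluene can be put equal to the one in the gas phase, a rule that is off by 0.6 kcal/mol or less eight times out of ten; the lower member stays the lower in 177 of 181 pairs that can be ranked; single reaction energies are shifted at least twice as much, 0.7 kcal/mol against 0.3 kcal/mol in the median; agreement between the two settings is counted; the accuracy of the continuum model is a separate matter. Held against that rule, this pair's difference changes by 0.2 kcal/mol, within the rule's 0.6 kcal/mol; in the gas phase as in the conductor-like model of toluene, the lower reaction energy belongs to the tert-butoxy member.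

How often such an estimate holds was counted on some computed cases of the class; for further cases it may hold less often.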